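`COC[C:3](=[CH2:6])[CH2:1][O:9][C:7](SC)=[S:8]>>COC[C:3]([CH2:6][S:8][C:7](SC)=[O:9])=[CH2:1]`

`CS[C:7]([O:9][CH2:1][C:3](C1CC1)=[CH2:6])=[S:8]>>CS[C:7](=[O:9])[S:8][CH2:6][C:3](C1CC1)=[CH2:1]`

The two reactions drawn here belong to one class: read from left to right, each is a [3,3] rearrangement of an O-allylic thiono compound to the S-allylic thiolo compound, drawn as one step.

The two structures differ in one group, the substituent on C3: a methoxymethyl group in the methoxymethyl member, a cyclopropyl group in the cyclopropyl member. The rest of the drawing is shared. In each reactant, C3 carries a double bond to the methylene carbon C6 and a single bond to the methylene carbon C1. C1 is bonded to O9, and O9 to the thiocarbonyl carbon C7, which also bears a methylthio group and is double-bonded to S8. In the methoxymethyl member the group joins C3 through a methylene carbon bearing a methoxy group; in the cyclopropyl member it joins C3 through one carbon of a three-membered ring. In both reactions the bond S8-C6 forms and the bond O9-C1 breaks. C7-O9 rises to a double bond and S8-C7 drops to a single bond; C1-C3 rises to a double bond and C3-C6 drops to a single bond. The varied group sits on C3, an atom next to both C6 and C1, the carbons at which the new bond and the broken bond lie. The products are isomers of the reactants: the methylene carbon C6 links S8 to C3, and C1 is a terminal alkene carbon. Each product keeps its member's group on C3.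

The numbers compared are electronic energies at B3LYP-D3(BJ)/def2-SVP; which barrier is the lower is said only for gaps over 1.0 kcal/mol; each structure is the one optimised in the gas phase, and the solvent model is laid on it by a single point; either member's barrier starts from the reactant at its lowest located minimum.

The methoxymethyl member's barrier stands at 26.2 kcal/mol and the cyclopropyl member's at 23.8 kcal/mol in the gas phase; the cyclopropyl member's is the lower by 2.4 kcal/mol.

In a conductor-like polarizable continuum model of toluene the calculation gives 25.0 kcal/mol for the methoxymethyl member and 23.3 kcal/mol for the cyclopropyl member: the two lie 1.7 kcal/mol apart, and the cyclopropyl member has the lower barrier.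

Going from the gas phase to the conductor-like model of toluene, the barrier of the methoxymethyl member moves by -1.2 kcal/mol, that of the cyclopropyl member by -0.5 kcal/mol; the gap, the cyclopropyl member's barrier less the methoxymethyl member's, goes from -2.4 kcal/mol to -1.7 kcal/mol: a move of 0.7 kcal/mol.

With 143 pairs of 121 reactions of this class counted, the median size of a barrier's move is 0.9 kcal/mol, that of a gap's move 0.3 kcal/mol; 0.7 kcal/mol or less holds for eight of ten gaps; where the gap is called in the gas phase, in 79 pairs, the order holds in the conductor-like model of toluene in 72, turns in none and is too close to call in 7; the count holds this pair too.

Should a further pair of this class come up, what the gap is in the gas phase serves as the estimate in the conductor-like model of toluene, and 0.7 kcal/mol is what eight of ten keep within; against a gap's 0.3 kcal/mol, a barrier's own median move is 0.9 kcal/mol: twice as much or more; what is counted is how the change of medium carries through a pair, not the error of the continuum model.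

With 0.7 kcal/mol, the move of this pair's gap lies within the 0.7 kcal/mol that eight of ten keep; the order of the two holds, with the cyclopropyl member the lower in the gas phase as in the conductor-like model of toluene.

How often such an estimate holds was counted on some computed cases of the class; for further cases it may hold less often.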